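In the step `C[C:2]1=[CH:7]CC[CH:3]=[CH:6]1.CC(=O)[C:9]#[C:1]C(F)(F)F>>CC(=O)[C:9]1=[C:1](C(F)(F)F)[C@@H:3]2CC[C@H:7]1[C:2](C)=[CH:6]2`, the alkyne carbon C9 carries an acetyl group and its partner C1 carries a trifluoromethyl group. In the six-membered ring of the diene, C7 and C3 are the ends of the conjugated unit and are linked through two methylene groups, and a methyl group sits on C2, next to C7. The drawn product shows what must change: C7-C9 and C3-C1 form as new bonds, C2-C6 rises to a double bond, and C7-C2 and C6-C3 each drop to a single bond. The triple bond between C9 and C1 ends as a double bond. At the transition state the reacting atoms form a ring of six atoms.

As drawn, from left to right, this step is a Diels-Alder reaction with an alkyne as the dienophile.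

Turning an acyl group about its bond to the alkyne carbon can give more than one saddle point, and only one of them is given here, so its barrier is not shown to be the lowest; in a check of twelve reactions of ester and ketone alkynes (b3lyp-d3bj with def2-svp, three starts each, one group turned) two or three were found, the next about as high as the lowest on ten.

The forecaster reasoned that the acetyl group on C9 would pull electron density out of the triple bond by conjugation. It reasoned that the trifluoromethyl group on C1 would do the same by induction, and it judged the alkyne a good electron-poor partner. The forecaster judged the diene mildly electron-rich thanks to the methyl group on C2. The ring was thought to hold the diene in its reactive conformation, so reaching the transition state should cost it no conformational price. The forecaster inferred its figure for the barrier from this match of partners. For the reaction energy, the forecaster reasoned that two new single bonds would replace one pi bond of the alkyne and one pi bond of the diene. The forecaster thought the alkyne pi bond weak, and it expected the bridges of the bicyclic product to eat back part of the gain.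

The barrier comes next. Unless the sentence names something else, read every energy as electronic energy at ωB97M-V/def2-TZVP on geometries from B3LYP-D3(BJ)/def2-SVP in the gas phase and every barrier as measured from the separated molecules. The calculation gives a barrier of 11.0 kcal/mol at ωB97M-V/def2-TZVP//B3LYP-D3(BJ)/def2-SVP in the gas phase, in electronic energy, above the separated molecules. The blind forecast of 16.0 kcal/mol for the barrier in electronic energy above the separated molecules at ωB97M-V/def2-TZVP//B3LYP-D3(BJ)/def2-SVP in the gas phase turned out 5.0 kcal/mol too high.

The first correction is the vibrational zero point, and with it the saddle point stands at a barrier of 12.3 kcal/mol at ωB97M-V/def2-TZVP//B3LYP-D3(BJ)/def2-SVP in the gas phase, in electronic energy with zero-point energy, above the separated molecules. Enthalpy is the next kind of energy, with a barrier of 11.9 kcal/mol at ωB97M-V/def2-TZVP//B3LYP-D3(BJ)/def2-SVP in the gas phase, in enthalpy, above the separated molecules. The step to free energy gives a barrier of 27.5 kcal/mol at ωB97M-V/def2-TZVP//B3LYP-D3(BJ)/def2-SVP in the gas phase, in free energy (harmonic, 1 atm), above the separated molecules. The barrier, counted from the separated molecules, rises by 16.5 kcal/mol when free energy (harmonic, 1 atm) takes the place of electronic energy at B3LYP-D3(BJ)/def2-SVP in the gas phase. Treating the low modes after Grimme yields a barrier of 27.3 kcal/mol at ωB97M-V/def2-TZVP//B3LYP-D3(BJ)/def2-SVP in the gas phase, in free energy (low modes after Grimme, 1 atm), above the separated molecules.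

For dissolved species, the standard state of a free energy is a fixed reference concentration of each molecule, and the common choice is the molar one. With that standard state, the harmonic treatment gives a barrier of 25.6 kcal/mol at ωB97M-V/def2-TZVP//B3LYP-D3(BJ)/def2-SVP in the gas phase, in free energy (harmonic, 1 M), above the separated molecules. The low modes after Grimme give a barrier of 25.4 kcal/mol at ωB97M-V/def2-TZVP//B3LYP-D3(BJ)/def2-SVP in the gas phase, in free energy (low modes after Grimme, 1 M), above the separated molecules.

The same geometries can also be carried to other levels of theory. Keeping the structures of the saddle point and of the minima on both sides as B3LYP-D3(BJ)/def2-SVP gave them, the barrier in electronic energy above the separated molecules in the gas phase is 2.9 kcal/mol at B3LYP-D3(BJ)/def2-SVP, 2.1 kcal/mol at B3LYP-D3(BJ)/6-31G(d), 10.8 kcal/mol at M06-2X/def2-TZVP and 11.0 kcal/mol at ωB97M-V/def2-TZVP. Set against the level of the geometries, the two other levels behave as follows in turn. In electronic energy in the gas phase, the change from B3LYP-D3(BJ)/def2-SVP to B3LYP-D3(BJ)/6-31G(d)//B3LYP-D3(BJ)/def2-SVP moves the barrier, counted from the separated molecules, by 0.8 kcal/mol: the two values count as about the same. For the second of them, in electronic energy in the gas phase, the change from B3LYP-D3(BJ)/def2-SVP to M06-2X/def2-TZVP//B3LYP-D3(BJ)/def2-SVP raises the barrier, counted from the separated molecules, by 7.9 kcal/mol.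

The step leads to the bridged product. The path has a reaction energy of -55.4 kcal/mol at ωB97M-V/def2-TZVP//B3LYP-D3(BJ)/def2-SVP in the gas phase, in electronic energy, between the minima at the two ends of the path. The geometry's own level gives a reaction energy of -52.9 kcal/mol at B3LYP-D3(BJ)/def2-SVP in the gas phase, in electronic energy, between the minima at the two ends of the path. The step also has a reaction energy of -61.3 kcal/mol at ωB97M-V/def2-TZVP//B3LYP-D3(BJ)/def2-SVP in the gas phase, in electronic energy, between the separate, relaxed molecules of the two sides. The blind forecast of -43.0 kcal/mol for the reaction energy in electronic energy between the separate, relaxed molecules of the two sides at ωB97M-V/def2-TZVP//B3LYP-D3(BJ)/def2-SVP in the gas phase turned out 18.3 kcal/mol too high.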